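Here is the step on the board: `[CH:2]#[N+:1][S-:8].CCO[C:5]1=[CH:4]CCC1>>CCO[C@@:5]12CCC[C@@H:4]1[CH:2]=[N:1][S:8]2`. The step drawn here, read from left to right, is a 1,3-dipolar cycloaddition of a nitrile sulfide to an alkene.

What do you see at the reacting atoms? In the nitrile sulfide, C2 carries one hydrogen and a triple bond to N1. N1 carries a formal plus charge, and S8, bonded to N1, carries a formal minus charge. The alkene is a five-membered carbon ring. Its double bond is C4-C5: C5 bears the ethoxy group and a ring methylene, and C4 bears one hydrogen and a ring methylene.

And the product? It is a single neutral molecule with two five-membered rings sharing one bond: the carbon ring of the alkene, and a new ring of three carbons, a nitrogen and a sulfur. Which bonds are new? Two bonds form, C2-C4 and S8-C5. Which bonds are gone? None outright, as drawn: C4-C5 drops to a single bond, and C2-N1 drops to a double bond. What marks the shared bond of the two rings? Its atoms, C4 and C5, are both drawn as stereocentres.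

The geometries come from B3LYP-D3(BJ)/def2-SVP and stay the same at both levels; electronic energies in the gas phase are used throughout; a reaction energy is the difference between the separate, relaxed molecules of the two sides. From B3LYP/def2-SVP to B3LYP-D3(BJ)/def2-SVP this step's reaction energy goes from -36.1 kcal/mol to -45.7 kcal/mol; that is a shift of -9.6 kcal/mol. Within the class, over 792 counted steps, the shift has a median of -10.1 kcal/mol, eight of ten from -11.9 kcal/mol to -8.1 kcal/mol; this step is among those counted and lies inside that span. On a further step of the class, its reaction energy at B3LYP/def2-SVP less 10.1 kcal/mol stands for the one at B3LYP-D3(BJ)/def2-SVP, with a margin of 2.0 kcal/mol, that span's farthest reach from its median; it is the shift's spread that the margin measures: how near either level comes to the true value is another matter. Applied to this step, the rule turns -36.1 kcal/mol into -46.2 kcal/mol (less 10.1 kcal/mol), against -45.7 kcal/mol at B3LYP-D3(BJ)/def2-SVP; the difference, 0.5 kcal/mol, is inside the margin.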